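`Fc1ccc([C:4]#[N+:8][O-:6])cc1.CC/[CH:7]=[CH:9]/C=O>>CC[C@@H:7]1[C:4](c2ccc(F)cc2)=[N:8][O:6][C@H:9]1C=O`

`Clc1ccccc1[C:4]#[N+:8][O-:6].CC/[CH:7]=[CH:9]/C=O>>CC[C@@H:7]1[C:4](c2ccccc2Cl)=[N:8][O:6][C@H:9]1C=O`

Taken from left to right as drawn, the one reaction is a 1,3-dipolar cycloaddition of a nitrile oxide to an alkene and so is the other.

The single change between the two reactions is the aryl group on C4: the 4-fluorophenyl member carries a 4-fluorophenyl group there, the 2-chlorophenyl member a 2-chlorophenyl group. On the left-hand side of each reaction stand two molecules. One is the nitrile oxide, a chain of C4, N8 and O6 in which C4 is triple-bonded to N8, N8 bears a positive formal charge and O6 a negative one. The other, identical in both members, is an aldehyde with the double bond C7-C9, an ethyl group on C7 and the formyl group on C9. On the right-hand side stands one molecule built on a ring of five atoms, running C4, N8, O6, C9, C7 and back to C4, and free of formal charges. Two bonds are new there: C4-C7 and O6-C9. C7-C9 drops to a single bond, and C4-N8 is a double bond where the left-hand side has a triple bond. No link between atoms is gone. The changed group stands on C4 on both sides, directly on an atom whose bonds change. Within that group, the fluorine of the 4-fluorophenyl member lies on the ring carbon opposite the one bonded to C4; the chlorine of the 2-chlorophenyl member lies on the ring carbon next to the one bonded to C4.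

Reaction energies are ranked with their signs, the more negative being the lower, and not ranked at 1.0 kcal/mol or less apart; what is compared throughout is the electronic reaction energy in the gas phase; a reaction energy is, for both members, the difference between the separate, relaxed molecules of the two sides, left-hand side subtracted from right-hand side; at neither level is a structure relaxed again: reactants and products stand as optimised at B3LYP-D3(BJ)/def2-SVP. At B3LYP/def2-SVP the 4-fluorophenyl member shows a reaction energy of -29.3 kcal/mol, the 2-chlorophenyl member one of -27.3 kcal/mol; the difference comes to 2.0 kcal/mol, and the lower value belongs to the 4-fluorophenyl member. The reaction energies at B3LYP-D3(BJ)/def2-SVP are -38.5 kcal/mol (the 4-fluorophenyl member) and -36.7 kcal/mol (the 2-chlorophenyl member), so that the 4-fluorophenyl member lies 1.8 kcal/mol lower. The difference, the 2-chlorophenyl member's reaction energy less the 4-fluorophenyl member's, is what a formal exchange would cost or give: the 2-chlorophenyl member's reaction forwards together with the 4-fluorophenyl member's backwards. The 4-fluorophenyl member's reaction energy shifts by -9.2 kcal/mol between B3LYP/def2-SVP and B3LYP-D3(BJ)/def2-SVP; the 2-chlorophenyl member's shifts by -9.4 kcal/mol; that takes the difference from +2.0 kcal/mol to +1.8 kcal/mol: a change of 0.2 kcal/mol. For this class the count runs over 865 pairs, which draw on 961 reactions: signs aside, the median is 7.4 kcal/mol for a reaction energy's shift and 0.6 kcal/mol for a difference's change, and 1.3 kcal/mol bounds the change in eight pairs out of ten; for the 597 pairs that can be ranked at B3LYP/def2-SVP, the ranking at B3LYP-D3(BJ)/def2-SVP is the same in 528, reversed in 8 and too close to call in 61; this pair is part of that count. If the pair is a new one of this class, the difference at B3LYP/def2-SVP serves as the estimate at B3LYP-D3(BJ)/def2-SVP, to within 1.3 kcal/mol eight times out of ten; of the 597 ranked pairs the ranking survives in 528; single reaction energies are shifted at least twice as much, 7.4 kcal/mol against 0.6 kcal/mol in the median; what is measured is the change of level, not the error of either level. Carried over unchanged, this pair's difference would be off by 0.2 kcal/mol, within the 1.3 kcal/mol allowed; the ranking is the same both times: the 4-fluorophenyl member lies lower at B3LYP/def2-SVP and at B3LYP-D3(BJ)/def2-SVP.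

How often such an estimate holds was counted on some computed cases of the class; for further cases it may hold less often.

On the same geometries the more reliable ωB97M-V/def2-TZVP gives reaction energies of -46.0 kcal/mol for the 4-fluorophenyl member and -43.8 kcal/mol for the 2-chlorophenyl member.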